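Start with what is drawn on the page. In `C1CC([C:4]([CH:2]=[C:1]=[O:8])=[O:10])C1` a cyclobutyl ring sits on the acyl carbon C4, and C4 also carries the acyl oxygen O10. From C4 the chain runs through C2, which bears one hydrogen, to the ketene carbon C1, which carries O8. In `C[C:5]#[CH:9]` a methyl group sits on C5, and C9 bears one hydrogen. That methyl group is the one thing that tells the two alkyne ends apart.

The chain O10, C4, C2, C1 has two open ends, and the alkyne can lie across them in two ways. On the substituted carbon at acyl oxygen path, the new bonds are O10-C5 and C1-C9, as in `C1CC([C:4]([CH:2]=[C:1]=[O:8])=[O:10])C1.C[C:5]#[CH:9]>>C[c:5]1[o:10][c:4](C2CCC2)[cH:2][c:1](=[O:8])[cH:9]1`, and the product is `C[c:5]1[cH:9][c:1](=[O:8])[cH:2][c:4](C2CCC2)[o:10]1`. On the substituted carbon at ketene carbon path, the new bonds are O10-C9 and C1-C5, as in `C1CC([C:4]([CH:2]=[C:1]=[O:8])=[O:10])C1.C[C:5]#[CH:9]>>C[c:5]1[c:1](=[O:8])[cH:2][c:4](C2CCC2)[o:10][cH:9]1`, and the product is `C[c:5]1[cH:9][o:10][c:4](C2CCC2)[cH:2][c:1]1=[O:8]`. Two bonds form on each path, and each product has a six-membered ring with one ring oxygen. Within the old chain and the alkyne the changes read alike on both paths: C4-C2 rises to a double bond, while O10-C4 and C2-C1 drop to single bonds and C5-C9 drops from a triple to a double bond. The cyclobutyl group stays on C4 throughout. The products differ in where the methyl group ends up: beside the ring oxygen O10 on one path, beside the carbonyl carbon C1 on the other.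

The forecaster saw only these structures. The forecaster reasoned that C1 would be the most electron-poor site of the chain and that the alkyne would have to present its most nucleophilic carbon there. It reasoned that the methyl group would push density into the triple bond and would make C9 that carbon. It thought that C5 would tolerate partial positive charge and would be the natural partner for O10. It expected that a methyl group on the carbon bonding to C1 would get in the way of the approach there. The forecaster expected that the path with C5 bonded to O10 would have the lower barrier, and it guessed at the size of the gap.

Barriers are counted from the separated molecules; unless something else is named they are given in electronic energy, in the gas phase, at ωB97M-V/def2-TZVP//B3LYP-D3(BJ)/def2-SVP. Setting the two paths side by side, the blind forecast that the substituted carbon at acyl oxygen path would have the lower barrier holds: the barrier in electronic energy above the separated molecules at ωB97M-V/def2-TZVP//B3LYP-D3(BJ)/def2-SVP in the gas phase on the substituted carbon at acyl oxygen path, 19.8 kcal/mol, is lower than that on the substituted carbon at ketene carbon path, 24.4 kcal/mol. The blind forecast of 3.0 kcal/mol for the gap by which the substituted carbon at acyl oxygen path would lie below the other, both barriers taken in electronic energy above the separated molecules at ωB97M-V/def2-TZVP//B3LYP-D3(BJ)/def2-SVP in the gas phase, came out 1.6 kcal/mol too small, which counts as a hit. In the calculation, the barrier in electronic energy above the separated molecules at ωB97M-V/def2-TZVP//B3LYP-D3(BJ)/def2-SVP in the gas phase of the substituted carbon at ketene carbon path lies 4.6 kcal/mol above that of the substituted carbon at acyl oxygen path. The substituted carbon at acyl oxygen path is favoured over the substituted carbon at ketene carbon path, of the paths computed.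

Next come the two transition states themselves. The bond orders are of Wiberg's kind, in the IAO basis and the charges are IAO charges, at B3LYP-D3(BJ)/def2-SVP. The transition state is early in both paths. The two paths are about the same in the mean share of their change in bond order that the two forming bonds have made and the charge on C1, all at the transition state. What differs is the balance between the two new bonds, and the synchronicity at the transition state of the substituted carbon at acyl oxygen path, 0.51, is smaller than that at the transition state of the substituted carbon at ketene carbon path, 0.74. At the transition state of the substituted carbon at acyl oxygen path, C1-C9 is further along than O10-C5.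

The charges on the reacting atoms can be read the same way. At the acyl oxygen, the charge on O10 at the transition state of the substituted carbon at ketene carbon path, -0.44 e, is more positive than that at the transition state of the substituted carbon at acyl oxygen path, -0.47 e. The alkyne carbon bonding to O10 shows C5 with a charge of 0.15 e at the transition state of the substituted carbon at acyl oxygen path, and the one bonding to C1 shows C9 with a charge of -0.27 e. On the other path the same two roles go to C9 with a charge of -0.07 e at the transition state of the substituted carbon at ketene carbon path and C5 with a charge of -0.08 e.

Turning to the two products, the reaction energy in electronic energy between the separate, relaxed molecules of the two sides at ωB97M-V/def2-TZVP//B3LYP-D3(BJ)/def2-SVP in the gas phase on the substituted carbon at acyl oxygen path, -58.7 kcal/mol, is lower than that on the substituted carbon at ketene carbon path, -56.7 kcal/mol. For a second reading of the two barriers, the barrier in electronic energy above the separated molecules at B3LYP-D3(BJ)/def2-SVP in the gas phase on the substituted carbon at ketene carbon path, 16.2 kcal/mol, is higher than that on the substituted carbon at acyl oxygen path, 12.1 kcal/mol.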